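`CC/[CH:1]=[N+:5](/C)[O-:6].C/[CH:9]=[CH:2]\C(F)(F)F`

The ring to watch holds five atoms at the saddle point, C1, N5, O6, C9 and C2, and they belong to this step: `CC/[CH:1]=[N+:5](/C)[O-:6].C/[CH:9]=[CH:2]\C(F)(F)F>>CC[C@H:1]1[N:5](C)[O:6][C@@H:9](C)[C@H:2]1C(F)(F)F`. The step drawn here, read from left to right, is a 1,3-dipolar cycloaddition of a nitrone to an alkene.

Start with what the drawing gives. C1 carries an ethyl group and a double bond to N5, N5 carries a methyl group and a positive charge, and O6 on N5 carries the negative charge. On the other partner, C9 bears a methyl group, C2 bears the trifluoromethyl group, and a double bond joins the two. To reach the product, C1-C2 forms and O6-C9 forms. C1-N5 drops to a single bond, and C2-C9 drops to a single bond as well. The saddle point in question is the exo one, with the methyl group as the reference group.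

The saddle point and the minima on both sides were optimised at B3LYP-D3(BJ)/def2-SVP, and every other level here is a single point on those geometries. For anyone planning this reaction, the plain questions are these. How high is the barrier? How far does that number differ from level to level on the same structures? And what does the step give back once the product has formed?

Here the level is B3LYP-D3(BJ)/def2-SVP in the gas phase, energies are told in electronic energy and a barrier is measured from the separated molecules, save where something else is named. A change of basis set alone comes first: in electronic energy in the gas phase, the change from B3LYP-D3(BJ)/def2-SVP to B3LYP-D3(BJ)/def2-TZVP//B3LYP-D3(BJ)/def2-SVP raises the barrier, counted from the separated molecules, by 6.7 kcal/mol. Next is a level with another functional and another basis set: in electronic energy in the gas phase, the change from B3LYP-D3(BJ)/def2-SVP to M06-2X/6-311+G(d,p)//B3LYP-D3(BJ)/def2-SVP raises the barrier, counted from the separated molecules, by 4.1 kcal/mol. The third level also differs in both: in electronic energy in the gas phase, the change from B3LYP-D3(BJ)/def2-SVP to ωB97X-D/def2-TZVP//B3LYP-D3(BJ)/def2-SVP raises the barrier, counted from the separated molecules, by 8.5 kcal/mol.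

Now the barriers themselves, level by level. On the geometries optimised at B3LYP-D3(BJ)/def2-SVP, the saddle point's and those of the minima on both sides, the barrier in electronic energy above the separated molecules in the gas phase comes to 6.1 kcal/mol at B3LYP-D3(BJ)/def2-SVP, 12.8 kcal/mol at B3LYP-D3(BJ)/def2-TZVP, 10.2 kcal/mol at M06-2X/6-311+G(d,p) and 14.6 kcal/mol at ωB97X-D/def2-TZVP.

The product end of the path comes next, in the same order of levels. The optimised structures give a reaction energy that comes to -30.8 kcal/mol in electronic energy between the separate, relaxed molecules of the two sides at B3LYP-D3(BJ)/def2-SVP in the gas phase. After that stands a reaction energy that comes to -21.3 kcal/mol in electronic energy between the separate, relaxed molecules of the two sides at B3LYP-D3(BJ)/def2-TZVP//B3LYP-D3(BJ)/def2-SVP in the gas phase. Then comes a reaction energy that comes to -34.4 kcal/mol in electronic energy between the separate, relaxed molecules of the two sides at M06-2X/6-311+G(d,p)//B3LYP-D3(BJ)/def2-SVP in the gas phase. The list closes with a reaction energy that comes to -29.6 kcal/mol in electronic energy between the separate, relaxed molecules of the two sides at ωB97X-D/def2-TZVP//B3LYP-D3(BJ)/def2-SVP in the gas phase.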